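`N#C[C:3]1=[C:4](C2OCCO2)[C@H:8]2O[C@@H:6]1[CH:5]=[CH:7]2`

You have C8-C4 and C6-C3 to break in `N#C[C:3]1=[C:4](C2OCCO2)[C@H:8]2O[C@@H:6]1[CH:5]=[CH:7]2>>N#C[C:3]#[C:4]C1OCCO1.o1[cH:8][cH:7][cH:5][cH:6]1`, and no new connection between two atoms appears on the right. The step drawn here, read from left to right, is a retro-Diels-Alder loss of an alkyne from a 7-oxanorbornadiene to a furan. What stands on the left? One bicyclic molecule: a six-membered carbon ring of C3, C4, C8, C7, C5 and C6, with a single oxygen bridging C8 and C6. That ring holds two carbon-carbon double bonds, C3-C4 and C7-C5. What sits on the reacting atoms? C3 carries the cyano group, and C4 carries a five-membered ring with two oxygens, joined through the carbon between those oxygens. C8 and C6 each carry one hydrogen, and they are the two stereocentres of the drawing. And what stands on the right? Two molecules. In the alkyne, the cyano group and that oxygen ring stand at the two ends, and C3-C4 rises to a triple bond. The furan is a five-membered ring of C8, C7, C5, C6 and the oxygen. In it, C8-C7 rises to a double bond, C5-C6 rises to a double bond, and C7-C5 drops to a single bond. How many stereocentres does the right side have? None. Each reaction energy is the difference between the separate, relaxed molecules of the two sides: what the product side has, less what the reactant side has; throughout this class one molecule becomes two; everything here is at B3LYP-D3(BJ)/def2-SVP in the gas phase, the geometries and harmonic frequencies too; 298.15 K, every species an ideal gas at 1 atm. The electronic reaction energy of this step, 17.8 kcal/mol, becomes 0.8 kcal/mol in free energy: the correction amounts to -17.0 kcal/mol. The entropy term alone comes to -14.9 kcal/mol: two molecules move and turn freely where one did, and what was vibration is now free motion; the remaining -2.1 kcal/mol of the correction comes from zero-point energy and thermal enthalpy. For the 8,144 computed steps of whatever class in which one molecule becomes two, the largest with 24 non-hydrogen atoms, -15.1 kcal/mol is the median correction, and from -17.1 kcal/mol to -13.3 kcal/mol lie four in five; so a step of no known class is estimated by its electronic reaction energy less 15.1 kcal/mol, with 2.0 kcal/mol as the margin. That margin comes from the steps counted, most of which lose a small molecule, and does not hold for every class: many steps that split a molecule take off about 18 kcal/mol. Within the class, over 242 counted steps, the correction has its median at -15.6 kcal/mol; -17.3 kcal/mol to -14.8 kcal/mol holds four of five; the step told here stands inside that range. With the class known, take 15.6 kcal/mol off a further step's electronic reaction energy to get the one in free energy, with a margin of 1.7 kcal/mol, as far as that range reaches from the median; it is the correction's spread that the margin measures: how accurate the reaction energy is at this level is another matter. Here the rule by the count of molecules yields 2.7 kcal/mol and the calculation 0.8 kcal/mol: a gap of 1.9 kcal/mol, inside that rule's margin of 2.0 kcal/mol. The class's rule on this step: 17.8 kcal/mol less 15.6 kcal/mol gives 2.2 kcal/mol, 1.4 kcal/mol from the computed 0.8 kcal/mol, inside the class's margin of 1.7 kcal/mol; the nearer estimate is the class's.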